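In `[CH:5]#[C:3][C@@H:8]([O:9][S:1]C)c1ccc(F)cc1`, S1 carries a methyl group and is bonded through O9 to C8. C8 bears a fluorophenyl ring, one hydrogen and the alkyne carbon C3, and C3 is triple-bonded to the terminal carbon C5. In `C[S@@:1](=[O:9])[CH:5]=[C:3]=[CH:8]c1ccc(F)cc1`, S1 keeps its methyl group and is bonded to C5, while O9 is bonded to S1 alone. What has to change to get from one drawing to the other? C5-S1 forms and C8-O9 breaks. C3-C8 rises to a double bond, and O9-S1 rises to a double bond. C5-C3, drawn triple on the left, is drawn double on the right.

The step drawn here, read from left to right, is a [2,3]-sigmatropic rearrangement of a propargylic sulfenate to an allenyl sulfoxide.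

The saddle point and the minima on both sides were optimised at B3LYP-D3(BJ)/def2-SVP. At the saddle point the reacting atoms S1, O9, C8, C3 and C5 form a ring of five atoms. Four other levels enter as single points on those geometries. What does a sceptic need to know here? How much does the barrier of this one saddle point depend on the level? And what is the barrier at each of them? What follows is electronic energy at B3LYP-D3(BJ)/def2-SVP in the gas phase wherever nothing else is named, with each barrier counted from the reactant at its lowest located minimum.

What happens when the basis set alone is changed? Going from B3LYP-D3(BJ)/def2-SVP to B3LYP-D3(BJ)/def2-TZVP//B3LYP-D3(BJ)/def2-SVP, in electronic energy in the gas phase, lowers the barrier, counted from the reactant at its lowest located minimum, by 5.2 kcal/mol. What of a second functional, taken with a basis set of its own? Going from B3LYP-D3(BJ)/def2-SVP to M06-2X/6-31G(d)//B3LYP-D3(BJ)/def2-SVP, in electronic energy in the gas phase, raises the barrier, counted from the reactant at its lowest located minimum, by 8.6 kcal/mol. And that second functional with the basis set just met? Going from B3LYP-D3(BJ)/def2-SVP to M06-2X/def2-TZVP//B3LYP-D3(BJ)/def2-SVP, in electronic energy in the gas phase, raises the barrier, counted from the reactant at its lowest located minimum, by 5.2 kcal/mol. One more case remains to be checked: a third functional with the basis set of the geometry's own level. Going from B3LYP-D3(BJ)/def2-SVP to PBE0-D3(BJ)/def2-SVP//B3LYP-D3(BJ)/def2-SVP, in electronic energy in the gas phase, raises the barrier, counted from the reactant at its lowest located minimum, by 2.0 kcal/mol.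

Each shift is a difference between two levels. What are the barriers themselves, starting from the geometry's own level and taking the others in the same order? With the saddle point and the minima on both sides kept as optimised at B3LYP-D3(BJ)/def2-SVP, the barrier in electronic energy above the reactant at its lowest located minimum in the gas phase comes to 18.3 kcal/mol at B3LYP-D3(BJ)/def2-SVP, 13.1 kcal/mol at B3LYP-D3(BJ)/def2-TZVP, 26.9 kcal/mol at M06-2X/6-31G(d), 23.5 kcal/mol at M06-2X/def2-TZVP and 20.2 kcal/mol at PBE0-D3(BJ)/def2-SVP.

The other end of the step needs the same check. How does `C[S@@](=O)C=C=Cc1ccc(F)cc1` stand against `C#C[C@@H](OSC)c1ccc(F)cc1` at these five levels? The step carries a 1.6 kcal/mol reaction energy in electronic energy between the separate, relaxed molecules of the two sides at B3LYP-D3(BJ)/def2-SVP in the gas phase. Next stands a -10.7 kcal/mol reaction energy in electronic energy between the separate, relaxed molecules of the two sides at B3LYP-D3(BJ)/def2-TZVP//B3LYP-D3(BJ)/def2-SVP in the gas phase. The third entry is a 5.6 kcal/mol reaction energy in electronic energy between the separate, relaxed molecules of the two sides at M06-2X/6-31G(d)//B3LYP-D3(BJ)/def2-SVP in the gas phase. The fourth is a -3.3 kcal/mol reaction energy in electronic energy between the separate, relaxed molecules of the two sides at M06-2X/def2-TZVP//B3LYP-D3(BJ)/def2-SVP in the gas phase. Closing the list comes a 0.2 kcal/mol reaction energy in electronic energy between the separate, relaxed molecules of the two sides at PBE0-D3(BJ)/def2-SVP//B3LYP-D3(BJ)/def2-SVP in the gas phase.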